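`O[CH3:4].C[C:3](N)=[O:2]`

A hydroxyl group sits on C4, the carbon of methanol, `[CH3:4]O`, and H4 is one of the three hydrogens on that carbon. C3, the carbonyl carbon of acetamide, `C[C:3](N)=[O:2]`, bears a methyl group and an amino group and is double-bonded to O2. Neither molecule carries a formal charge. As drawn, the step is `O[CH3:4].C[C:3](N)=[O:2]>>C[C:3](N)([OH:2])[CH2:4]O`. Its class: steps of two public data sets, computed anew, in which bonds between the same elements form, break and change their order in the same pattern.

Which bonds change between the named atoms? Comparing the two sides of the drawing settles it. C4-C3 forms, and this new bond links the two molecules. H4-O2 forms as well. C4-H4 breaks. C3-O2 drops to a single bond. That makes two bonds formed, one broken and one reduced in order.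

Where does the hydrogen go? H4 starts on carbon C4 and ends on oxygen O2, in the same step that links C4 to C3. At the saddle point the reacting atoms C4, H4, O2 and C3 form a ring of four atoms.

Which groups take no part? The methyl and amino groups on C3 and the hydroxyl group on C4 stay attached as drawn, and none of their bonds is on the list of changes.

What is new in the product, `C[C:3](N)([OH:2])[CH2:4]O`? It has the new carbon-carbon bond and a new hydroxyl group made of O2 and the former H4. C3 now bears four single-bonded neighbours: methyl, amino, that hydroxyl and C4. C4 keeps its own hydroxyl group and two hydrogens.

Gas phase, electronic energies, barriers from the separated molecules; the geometries come from B3LYP-D3(BJ)/def2-SVP. At B3LYP/def2-SVP this step's barrier is 78.2 kcal/mol, at B3LYP-D3(BJ)/def2-SVP 73.7 kcal/mol: a move by -4.5 kcal/mol. Over 89 steps of the class, computed alike, that change has a median of -4.8 kcal/mol; its middle eight tenths run from -6.6 kcal/mol to -3.8 kcal/mol: this step lies inside that span. Add the class's median to a barrier at B3LYP/def2-SVP: in eight of ten or more of these steps the sum lay within 1.8 kcal/mol of the barrier at B3LYP-D3(BJ)/def2-SVP; on a next step of the class allow for as much. For this step too the sum came within the allowance: 73.4 kcal/mol, 0.3 kcal/mol from its barrier at B3LYP-D3(BJ)/def2-SVP; with nothing added the two barriers lie 4.5 kcal/mol apart; this step is itself among the 89 steps counted.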